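How high is the barrier for this loss of dinitrogen, and how close can somebody come to it from the drawn structures alone?

Let us begin with what the forecaster could see and what it could not. It had the drawn structures, the list of bonds that change, the level of theory and the medium. It had no number of the calculation: no energy, no distance, no bond order. We stand where it stood, in front of this reaction: `CC(=O)N(C)[C@H]1C[C@@:2]2(C)[N:3]=[CH:8][C@@H:5]1[N:6]=[N:9]2>>CC(=O)N(C)[C@H]1C[C:2](C)=[N:3][CH:8]=[CH:5]1.[N:6]#[N:9]`. As drawn, from left to right, this step is a retro-Diels-Alder loss of dinitrogen from the bicyclic adduct of an azine and an alkene.

Read the reactant from the left. An acetyl group and a methyl group sit on a nitrogen, and that nitrogen is attached to a ring carbon. This ring carbon is bonded to C5 on one side and to a methylene carbon on the other, and the methylene carbon is bonded to C2. C2 and C5 are the two bridgeheads of the bicycle. C2 carries a methyl group and C5 carries a hydrogen. C2 is also bonded to N3 and N9, while C5 is also bonded to C8 and N6. N3 and C8 share a double bond, and so do N9 and N6. On the right stand dinitrogen and a ring of six atoms, one of them nitrogen. Two bonds break, C2-N9 and N6-C5. C2-N3 rises to a double bond, C8-N3 drops to a single bond and C5-C8 rises to a double bond. N9-N6 becomes the triple bond of dinitrogen.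

Now the forecaster's reasoning. The forecaster reasoned that partial cleavage of C2-N9 would leave a center stabilized by the methyl group and by the adjacent carbon-nitrogen double bond. It reasoned that C8 would help C5 less, since C5 was the less substituted carbon. The forecaster concluded that C2-N9 would be the longer of the two bonds at the transition state, with N6-C5 trailing it. The forecaster pictured both bonds as stretched yet unbroken there, and it concluded that the transition state would be central. The forecaster judged the barrier from how demanding the loss of dinitrogen from the bicyclic reactant would be with a conjugated product at the end.

Now to the calculation, one question at a time. What happens to the bond at the methyl-bearing bridgehead? The optimised structures have a C2-N9 distance of 1.52 Å at the reactant end of the path and a C2-N9 distance of 1.81 Å at the transition state. The forecast of 2.12 Å for C2-N9 came out 0.31 Å too long. And the bond at the other bridgehead, the carbon with the hydrogen? For this one the calculation has an N6-C5 distance of 1.51 Å at the reactant end of the path and an N6-C5 distance of 1.83 Å at the transition state. The forecast of 1.95 Å for N6-C5 came out 0.12 Å too long, which counts as a hit. Set beside each other, C2-N9 at the transition state, 1.81 Å, and N6-C5, 1.83 Å, are about the same.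

How much energy does all this take? What follows is electronic energy at B3LYP-D3(BJ)/def2-TZVP on geometries from B3LYP-D3(BJ)/def2-SVP in the gas phase wherever nothing else is named, with each barrier counted from the minimum at the reactant end of the path. The path has a single stage. The overall change is a reaction energy of -42.1 kcal/mol in electronic energy between the minima at the two ends of the path at B3LYP-D3(BJ)/def2-TZVP//B3LYP-D3(BJ)/def2-SVP in the gas phase. For the climb to the transition state the calculation gives a barrier of 5.1 kcal/mol in electronic energy above the minimum at the reactant end of the path at B3LYP-D3(BJ)/def2-TZVP//B3LYP-D3(BJ)/def2-SVP in the gas phase. The blind forecast of 28.0 kcal/mol for the barrier in electronic energy above the minimum at the reactant end of the path at B3LYP-D3(BJ)/def2-TZVP//B3LYP-D3(BJ)/def2-SVP in the gas phase came out 22.9 kcal/mol too high.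

That leaves the look of the transition state, and for it we need a measure of bonding. The bond orders are of Wiberg's kind, in the IAO basis and the charges are IAO charges, at B3LYP-D3(BJ)/def2-SVP. The two breaking bonds appear with C2-N9 with a bond order of 0.57 at the transition state and N6-C5 with a bond order of 0.58. Around the ring the calculation has C2-N3 with a bond order of 1.24, C5-C8 with a bond order of 1.24 and C8-N3 with a bond order of 1.58. The nitrogen pair on its way out shows N9-N6 with a bond order of 2.33.

What about the charges on the atoms of the breaking bonds? The methyl-bearing bridgehead has C2 with a charge of 0.19 e at the reactant end of the path and C2 with a charge of 0.19 e at the transition state. The bridgehead with the hydrogen has C5 with a charge of -0.10 e at the reactant end of the path and C5 with a charge of -0.12 e at the transition state. On the nitrogen side, the calculation has N9 with a charge of -0.11 e at the reactant end of the path and N9 with a charge of -0.08 e at the transition state. Its partner in the nitrogen pair has N6 with a charge of -0.09 e at the reactant end of the path and N6 with a charge of -0.06 e at the transition state.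

Do the two breaking bonds move as a pair? Along the path N6-C5 and C2-N9 change together, with a synchronicity of 0.99 at the transition state. N6-C5 and C2-N9 are about equally far along at the transition state. And how far has each one come? C2-N9 stands at 37% of its change in bond order at the transition state, and N6-C5 stands at 38% of its change in bond order. On average the two breaking bonds stand at 37% of their change in bond order. The blind forecast that the transition state would be central does not hold: the transition state is early.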